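`[NH:8]=[CH2:5].[H]/N=C\[CH:9]([OH:4])[CH2:3]C`

Six atoms make up the ring at the saddle point of this step: H4, O4, C9, C3, C5 and N8, and each bond that changes is an edge of that ring. The reaction, for my own later reference: `[NH:8]=[CH2:5].[H]/N=C\[CH:9]([OH:4])[CH2:3]C>>[H]/N=C\[CH:9]=[O:4].C[CH2:3][CH2:5][NH2:8]`.

Reading the drawing, one partner brings a carbon-nitrogen double bond, C5 to N8. The other holds O4 with its H4 on C9, and C9 also carries C3 with a methyl group on it. The carbon double-bonded to nitrogen on C9 stays as drawn on both sides. Two bonds form and two break. C3-C9 breaks and C5-C3 forms, a new carbon-carbon bond. H4-O4 breaks and N8-H4 forms. C9-O4 rises to a double bond, and C5-N8 drops to a single bond.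

The saddle point and the minima on both sides were optimised at B3LYP-D3(BJ)/def2-SVP. M06-2X/def2-TZVP and ωB97M-V/def2-TZVP are single points on those structures. How high is the barrier at the geometry's own level? What does going to M06-2X/def2-TZVP do to it? And what does going to ωB97M-V/def2-TZVP do? Convention for these notes: barriers are counted from the separated molecules; unless something else is named they are given in electronic energy, in the gas phase, at B3LYP-D3(BJ)/def2-SVP.

I note the shifts ahead of the barriers, taking the levels in the order named above. Set against B3LYP-D3(BJ)/def2-SVP, M06-2X/def2-TZVP//B3LYP-D3(BJ)/def2-SVP raises the barrier, counted from the separated molecules, by 11.1 kcal/mol, both in electronic energy in the gas phase. Now the second of the single-point levels. Set against B3LYP-D3(BJ)/def2-SVP, ωB97M-V/def2-TZVP//B3LYP-D3(BJ)/def2-SVP raises the barrier, counted from the separated molecules, by 11.8 kcal/mol, both in electronic energy in the gas phase.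

Now the barriers themselves, with the geometry's own level at the head of the list: keeping the structures of the saddle point and of the minima on both sides as B3LYP-D3(BJ)/def2-SVP gave them, the barrier in electronic energy above the separated molecules in the gas phase is 53.5 kcal/mol at B3LYP-D3(BJ)/def2-SVP, 64.5 kcal/mol at M06-2X/def2-TZVP and 65.3 kcal/mol at ωB97M-V/def2-TZVP.

What separates the two sides of the reaction as drawn? The calculation gives a reaction energy in electronic energy between the separate, relaxed molecules of the two sides at B3LYP-D3(BJ)/def2-SVP in the gas phase that comes to -7.0 kcal/mol. Next comes a reaction energy in electronic energy between the separate, relaxed molecules of the two sides at M06-2X/def2-TZVP//B3LYP-D3(BJ)/def2-SVP in the gas phase that comes to -3.8 kcal/mol. Then comes a reaction energy in electronic energy between the separate, relaxed molecules of the two sides at ωB97M-V/def2-TZVP//B3LYP-D3(BJ)/def2-SVP in the gas phase that comes to -4.6 kcal/mol.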